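What sits on the reacting atoms in `c1c2c(C[C@@]34CC[N:7]([C@H]32)CCC4)ccn1.[Cl:9][CH2:5]C(NC)=O>>CNC(=O)[CH2:5][N@+:7]12CCC[C@@]3(CC1)Cc1ccncc1[C@@H]32.[Cl-:9]`? N7 is a tertiary amine nitrogen bonded to three carbons of a cage, and one of those carbons is bonded to the pyridine ring. C5 is a methylene carbon between Cl9 and the carbonyl carbon of an amide. N7-C5 forms and C5-Cl9 breaks. In the product N7 bears a positive formal charge and Cl9 stands as chloride.

The step is a halide displacement at carbon by a tertiary amine.

What should these groups do to the barrier? The forecaster reasoned that two neutral partners would form charged products, and it expected this to cost energy. It thought that the exposed lone pair of the caged nitrogen would make a strong nucleophile. It argued that the amide carbonyl should activate the carbon under attack. It expected the amide hydrogen to turn toward the departing chloride and hold it. It judged that the ring carbon beside the nitrogen should hinder the approach somewhat. The forecaster weighed these effects against one another and named a single figure for the barrier.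

What should the saddle point look like? The forecaster reasoned that charge separation would demand a late transition state. It expected the carbon-chlorine bond to be clearly stretched, with help from the amide hydrogen. It expected the forming bond to be advanced but clearly longer than the final bond.

How far apart are the reacting atoms at the saddle point? The optimised structure has 2.05 Å for N7-C5 and 2.31 Å for C5-Cl9 in the transition state. Beside these stand a C5-Cl9 distance of 1.79 Å at the reactant end of the path and an N7-C5 distance of 1.49 Å at the product end of the path. The blind forecast of 2.03 Å for N7-C5 at the saddle point is 0.02 Å shorter than the calculated value. For the breaking bond, the guess of 2.35 Å for C5-Cl9 is 0.04 Å longer than the calculated value.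

How much bonding do these distances carry? Wiberg bond orders and charges stem from GFN2-xTB. The saddle point has an N7-C5 bond order of 0.35 at the transition state and a C5-Cl9 bond order of 0.52.

Which partner gives electrons? The substrate has given up charge at the transition state, and the chloroacetamide has taken up charge at the saddle point.

How large is the barrier? The scale is gas-phase free energy (low modes after Grimme, 298 K, 1 atm), from the complex of the two partners, if nothing else is said. OrbMol v2 (a neural network potential) produced both geometries and energies. The calculation arrives at a 31.7 kcal/mol barrier. The blind forecast of 20.5 kcal/mol for the barrier lies 11.2 kcal/mol under the calculated value. A single initial conformer lies behind the barrier. The potential imitates ωB97M-V with def2-TZVPD.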